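What the forecaster could see was the drawn step, with its labels and the bonds that change: `[CH2:2]=[CH:3][CH:1]=[CH2:4].c1cncc(C[CH:7]=[O:9])c1>>c1cncc(C[C@@H:7]2[CH2:2][CH:3]=[CH:1][CH2:4][O:9]2)c1`. It could also see the level and the medium. It could see no number of the calculation: no energy, no length, no charge.

The step drawn here, read from left to right, is a hetero-Diels-Alder reaction of a diene with a heterodienophile.

Partner A is `[CH2:2]=[CH:3][CH:1]=[CH2:4]`, which bears C1, C2, C3 and C4, and partner B is `[O:9]=[CH:7]Cc1cccnc1`, which bears C7 and O9.

What happens to the atoms can be read off the drawing. C2-C7 forms, C4-O9 forms, and a six-membered ring closes through O9, C7, C2, C3, C1 and C4. C3-C1 rises to a double bond. C2-C3 drops to a single bond, C1-C4 drops to a single bond, and C7-O9 drops to a single bond. C7 keeps its methylene link to the pyridine ring.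

How high should the barrier be? The forecaster reasoned that C7 carried only an alkyl group with a distant pyridine ring. It reasoned that no conjugating group and no Lewis acid would help the carbonyl. The forecaster judged partner B to be a weakly activated two-atom partner. Partner A would bring no substituent to help either. The forecaster concluded that this oxygen-containing cycloaddition should have a barrier above that of a typical activated all-carbon case.

How long should the two forming bonds be at the transition state? The forecaster pictured C2 as the nucleophilic end of the diene and C7 as the electrophilic carbon. It reasoned that the dominant orbital overlap would lie between those two atoms. The bond from C4 to O9 should be noticeably longer, with help only from long-range electrostatics.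

What should the transition state look like? The forecaster judged that an exothermic ring formation with that barrier would leave it neither early nor late. The forecaster concluded that it would be central.

Now the calculation. The path has a single stage, and the transition state shows a single imaginary frequency of 555i cm-1. At the transition state the reacting atoms form a ring of six atoms, in the endo arrangement.

Where do the new bonds stand? For the new carbon-carbon bond the calculation has C2-C7 measuring 1.53 Å at the product end of the path and C2-C7 measuring 2.04 Å at the transition state. The forecast of 2.10 Å for C2-C7 turned out 0.06 Å too long, which counts as a hit.

For the new carbon-oxygen bond the optimised structures have C4-O9 measuring 1.41 Å at the product end of the path and C4-O9 measuring 2.03 Å at the transition state. The forecast of 2.25 Å for C4-O9 turned out 0.22 Å too long.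

How far has the bonding changed? By bond order is meant the Wiberg bond order in the IAO basis, by charge the IAO charge, at B3LYP-D3(BJ)/def2-SVP. The two new bonds come out with a bond order of 0.47 for C2-C7 at the transition state and a bond order of 0.36 for C4-O9. Within partner A the computed structure has a bond order of 1.42 for C3-C1, a bond order of 1.41 for C2-C3 and a bond order of 1.47 for C1-C4. The carbonyl of partner B has a bond order of 1.44 for C7-O9. C2-C7 stands at 48% of its change in bond order, and C4-O9 stands at 37% of its change in bond order. On average the two forming bonds stand at 42% of their change in bond order, with a synchronicity of 0.88 at the transition state. The blind forecast that the transition state would be central holds: this is a central transition state.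

Does charge pass between the partners? Partner A has given up 0.19 e of charge at the transition state, and partner B has taken up 0.19 e of charge at the transition state. At C4 the computed path starts from a charge of -0.28 e on C4 at the reactant end of the path and reaches a charge of -0.13 e on C4 at the transition state. At O9 it starts from a charge of -0.37 e on O9 at the reactant end of the path and reaches a charge of -0.44 e on O9 at the transition state.

Which pairing of frontier orbitals lies closer in energy? The gap from the HOMO of partner B to the LUMO of partner A at B3LYP-D3(BJ)/def2-SVP, 6.1 eV, is larger than the gap from the HOMO of partner A to the LUMO of partner B at B3LYP-D3(BJ)/def2-SVP, 5.1 eV.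

What does it cost to bring the two partners to the transition state? Unless something else is named, an energy here is an enthalpy at ωB97M-V/def2-TZVP on geometries from B3LYP-D3(BJ)/def2-SVP in the gas phase and a barrier is counted from the separated molecules. The cost of deformation comes first, and here the electronic distortion energy of partner A at B3LYP-D3(BJ)/def2-SVP in the gas phase, 26.6 kcal/mol, is larger than that of partner B, 15.0 kcal/mol. The 26.6 kcal/mol of electronic energy to distort partner A, the 15.0 kcal/mol of electronic energy to distort partner B and the electronic interaction energy of -23.0 kcal/mol between them add up to the barrier of 18.6 kcal/mol in electronic energy above the separated molecules at B3LYP-D3(BJ)/def2-SVP in the gas phase.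

What does the whole step release? The calculation arrives at a reaction energy of -25.0 kcal/mol at ωB97M-V/def2-TZVP//B3LYP-D3(BJ)/def2-SVP in the gas phase, in enthalpy, between the separate, relaxed molecules of the two sides.

And how high is the climb in enthalpy? With the saddle point and the minima on both sides kept as optimised at B3LYP-D3(BJ)/def2-SVP, the barrier in enthalpy above the separated molecules in the gas phase comes to 19.7 kcal/mol at B3LYP-D3(BJ)/def2-SVP, 23.7 kcal/mol at M06-2X/6-311+G(d,p), 24.9 kcal/mol at M06-2X/def2-TZVP, 24.9 kcal/mol at ωB97X-D/6-311+G(d,p) and 25.2 kcal/mol at ωB97M-V/def2-TZVP. The blind forecast of 27.0 kcal/mol for the barrier in enthalpy above the separated molecules at ωB97M-V/def2-TZVP//B3LYP-D3(BJ)/def2-SVP in the gas phase turned out 1.8 kcal/mol too high, which counts as a hit.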